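The forecaster had the two drawn sides of the step, the bonds that change, and the method that was going to be used. It had no optimised geometry and no energy. The reactant is `C/C=C(\O)C(C)(O)O`, written with labels as `C/C=[C:5](\O)[C:1](C)(O)[OH:4]`. The products are `CC(=O)O` and `C/C=C\O`.

What do the drawings alone say? C1 bears a methyl group, two hydroxyl groups and the bond to C5. C5 is an alkene carbon that carries a hydroxyl group of its own. In the step, C1-C5 breaks and O4-H4 breaks, while C5-H4 forms. C1-O4 rises to a double bond as O4 turns into the carbonyl oxygen of the acid. The reacting atoms C1, C5, H4 and O4 close a ring of four atoms at the transition state.

How high a barrier would one expect from that? The forecaster reasoned that a hydrogen handed straight to the departing carbon leaves only this small ring to work with, and that such an arrangement should cost a great deal of energy. It thought that the new carbonyl group would pull the reaction forward. It also thought that the second hydroxyl group on C1 and the hydroxyl group on C5 would help only a little. The barrier was therefore expected to be high.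

What geometry would go with it? The forecaster pictured the carbon-carbon bond as stretched beyond a normal single bond but not yet broken. The proton was expected to stand roughly midway in its departure from oxygen. The forecaster reasoned that breaking and making should be advanced to like degrees, so the saddle point should be central.

Now to the optimised structures, beginning with the carbon-carbon bond. The starting minimum has C1-C5 at 1.52 Å at the reactant end of the path, and the saddle point has C1-C5 at 2.01 Å at the transition state. The forecast of 2.05 Å for C1-C5 is 0.04 Å longer than the calculated value and counts as a hit.

The proton is the next question. It starts with O4-H4 at 0.97 Å at the reactant end of the path. On the way over, the calculation places O4-H4 at 1.27 Å at the transition state and C5-H4 at 1.40 Å. For the bond to oxygen, the forecast of 1.25 Å for O4-H4 is 0.02 Å shorter than the calculated value and counts as a hit. The motion across the top belongs to a single imaginary frequency of 2183i cm-1; within it, C5-H4 makes up 51% of the stretching of the three forming and breaking bonds in the imaginary mode and O4-H4 makes up 48% of the stretching of the three forming and breaking bonds in the imaginary mode.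

How far have the bonds come at that point? A word on conventions: charges are IAO charges and bond orders are Wiberg bond orders in the IAO basis, at B3LYP-D3(BJ)/def2-SVP. Bond by bond, C5-H4 has made 40% of its change in bond order at the transition state, O4-H4 has made 59% of its change in bond order and C1-C5 has made 59% of its change in bond order. Across the set, on average the three forming and breaking bonds stand at 52% of their change in bond order. On where the saddle point lies, the blind forecast that the transition state would be central holds: the saddle point is central.

The energy remains. Throughout, the level is ωB97M-V/def2-TZVP//B3LYP-D3(BJ)/def2-SVP in the gas phase and the energies are given in electronic energy, unless something else is named; a barrier is counted from the minimum at the reactant end of the path. The two ends of the path are separated by a -9.2 kcal/mol reaction energy in electronic energy between the minima at the two ends of the path at ωB97M-V/def2-TZVP//B3LYP-D3(BJ)/def2-SVP in the gas phase. Passing through the ring of four atoms requires a barrier in electronic energy above the minimum at the reactant end of the path at ωB97M-V/def2-TZVP//B3LYP-D3(BJ)/def2-SVP in the gas phase that comes to 74.7 kcal/mol. The blind forecast of 42.0 kcal/mol for the barrier in electronic energy above the minimum at the reactant end of the path at ωB97M-V/def2-TZVP//B3LYP-D3(BJ)/def2-SVP in the gas phase lies 32.7 kcal/mol under the calculated value.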